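How far can someone get with this step from the drawn structures alone, and what does the calculation then give?

Let us take it slowly. Begin with what the forecaster could see: two drawn molecules, the labels on their reacting atoms, and the list of bonds that change. What it could not see was any number from the calculation, so every energy and every distance had to come from reasoning over the structures. Here is the step as it was shown: `CC(C)/[CH:1]=[S+:8]/[O-:3].C[C:4](c1ncco1)=[CH2:6]>>CC(C)[C@H:1]1[S:8][O:3][C@:4](C)(c2ncco2)[CH2:6]1`. The step drawn here, read from left to right, is a 1,3-dipolar cycloaddition of a sulfine (a thiocarbonyl oxide) to an alkene. Partner A is `CC(C)/[CH:1]=[S+:8]/[O-:3]`, which bears C1, O3 and S8, and partner B is `[CH2:6]=[C:4](C)c1ncco1`, which bears C4 and C6.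

Now read the drawing atom by atom. In partner A, C1 carries a hydrogen and an isopropyl group and is double-bonded to S8, and S8 carries O3. The drawing puts a formal positive charge on S8 and a formal negative charge on O3. In partner B, C4 carries a methyl group and an oxazolyl ring and is double-bonded to the methylene end, C6. The product closes a ring of five atoms, running from C1 to S8, O3, C4, C6 and back to C1. So two bonds form, C1-C6 and O3-C4, and both C1-S8 and C6-C4 drop to single bonds. The drawing alone gives no distance and no height for the climb, and that is where the forecaster had to start thinking.

The forecaster reasoned that C1 should be the electrophilic end of the dipole and that O3 should be its nucleophilic end. On partner B, the unsubstituted C6 should be the natural site of attack, and C4 should be able to bear developing positive charge through its methyl group and its ring. The forecaster concluded that C1-C6 should lead and that O3-C4 should lag. It guessed a value for the C1-C6 distance at the saddle point, and it guessed a greater value for O3-C4, where the tertiary C4 should stretch the bond further. The forecaster assumed a reactive sulfine and an activated alkene, and it guessed one figure for the barrier above the complex of the two partners. The forecaster judged the saddle point to be central, since the leading bond should be on its way while the ring should still be open.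

Now to the calculation, one item at a time, beginning with the geometry. The optimised saddle point has C1-C6 measuring 2.08 Å at the transition state. The forecast of 2.15 Å for C1-C6 was 0.07 Å too long, which counts as a hit. The oxygen end comes next: the same structure has O3-C4 measuring 2.49 Å. The forecast of 2.50 Å for O3-C4 was 0.01 Å too long, which counts as a hit. For scale, the calculation has C1-C6 measuring 1.54 Å at the product end of the path and O3-C4 measuring 1.43 Å.

How high is the climb? What follows is electronic energy at ωB97M-V/def2-TZVP on geometries from B3LYP-D3(BJ)/def2-SVP in the gas phase wherever nothing else is named, with each barrier counted from the complex of the two partners. The path computed for this step runs through the endo saddle point, though the exo one is lower in energy. Endo and exo go by the alkene's methyl group here, and not by its aryl group. Keeping the structures of the saddle point and of the minima on both sides as B3LYP-D3(BJ)/def2-SVP gave them, the barrier in electronic energy above the complex of the two partners in the gas phase is 13.1 kcal/mol at B3LYP-D3(BJ)/def2-SVP, 15.4 kcal/mol at B3LYP/6-31G(d), 12.0 kcal/mol at PBE0-D3(BJ)/def2-SVP, 21.5 kcal/mol at ωB97X-D/def2-TZVP and 21.0 kcal/mol at ωB97M-V/def2-TZVP. The blind forecast of 15.0 kcal/mol for the barrier in electronic energy above the complex of the two partners at ωB97M-V/def2-TZVP//B3LYP-D3(BJ)/def2-SVP in the gas phase was 6.0 kcal/mol too low. The step as a whole comes with a reaction energy in electronic energy between the minima at the two ends of the path at ωB97M-V/def2-TZVP//B3LYP-D3(BJ)/def2-SVP in the gas phase that comes to -29.8 kcal/mol.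

What do the frontier orbitals of the two partners look like? The gap from the HOMO of partner A to the LUMO of partner B at B3LYP-D3(BJ)/def2-SVP, 5.5 eV, is larger than the gap from the HOMO of partner B to the LUMO of partner A at B3LYP-D3(BJ)/def2-SVP, 4.4 eV.

Next come charge and bond order. Charges are IAO charges and bond orders are Wiberg bond orders in the IAO basis, at B3LYP-D3(BJ)/def2-SVP. As for the flow of electrons, partner B has given up 0.08 e of charge at the transition state, and partner A has taken up 0.08 e of charge at the transition state. The saddle point carries a bond order of 0.46 for C1-C6 at the transition state and a bond order of 0.18 for O3-C4. The three older bonds of the ring carry a bond order of 1.27 for C1-S8, a bond order of 1.44 for C6-C4 and a bond order of 1.17 for S8-O3. What about the sequence of events? Along the path the bonds change in one stage, and along the path C1-C6 changes before O3-C4. C1-C6 has covered 45% of the way to its product bond order at the transition state, and O3-C4 has covered 19% of the way to its product bond order. The two forming bonds have made 32% of their change in bond order on average.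

Where along the path, then, does the saddle point stand? The blind forecast that the transition state would be central does not hold: the saddle point is early.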